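`[CH2:9]=[O+:5][O-:7].CC(=O)N[C:6](C)=[CH2:2]`

We start with what the drawing gives us. On the alkene, C6 carries a methyl group and the amide nitrogen, while C2 is a bare methylene end. On the other partner, C9 is a methylene end joined by a double bond to O5, which bears the formal positive charge, and O5 is joined to O7, which bears the formal negative charge. Here is the step: `[CH2:9]=[O+:5][O-:7].CC(=O)N[C:6](C)=[CH2:2]>>CC(=O)N[C@:6]1(C)[O:7][O:5][CH2:9][CH2:2]1`.

The step drawn here, read from left to right, is a 1,3-dipolar cycloaddition of a carbonyl oxide to an alkene.

Reading across the arrow, we see two bonds form: C9-C2 and O7-C6. C9-O5 drops to a single bond, and C2-C6 drops to a single bond. The product is drawn with a five-membered ring.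

Now let us ask our questions. How high is the barrier at the endo saddle point? What becomes of that number when we change the kind of energy? What becomes of it on the same geometries at other levels? And where does the step lead?

We fix our convention first: barriers are counted from the complex of the two partners; unless something else is named they are given in electronic energy, in the gas phase, at ωB97M-V/def2-TZVP//B3LYP-D3(BJ)/def2-SVP.

For the bare electronic energy, the calculation gives a barrier of 2.7 kcal/mol in electronic energy above the complex of the two partners at ωB97M-V/def2-TZVP//B3LYP-D3(BJ)/def2-SVP in the gas phase. Next on the board comes a barrier of 2.9 kcal/mol in electronic energy with zero-point energy above the complex of the two partners at ωB97M-V/def2-TZVP//B3LYP-D3(BJ)/def2-SVP in the gas phase. We write enthalpy beneath it, with a barrier of 2.1 kcal/mol in enthalpy above the complex of the two partners at ωB97M-V/def2-TZVP//B3LYP-D3(BJ)/def2-SVP in the gas phase. Then free energy enters, as a barrier of 4.3 kcal/mol in free energy (harmonic, 1 atm) above the complex of the two partners at ωB97M-V/def2-TZVP//B3LYP-D3(BJ)/def2-SVP in the gas phase. With the other standard state, the entry becomes a barrier of 4.3 kcal/mol in free energy (harmonic, 1 M) above the complex of the two partners at ωB97M-V/def2-TZVP//B3LYP-D3(BJ)/def2-SVP in the gas phase.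

Let us pause on the soft vibrations. In the treatment of low modes after Grimme, each vibration's entropy lies between that of a harmonic oscillator and that of a free rotor, the softer vibrations standing closer to the rotor, while zero-point energy and enthalpy stay harmonic. With that treatment, the calculation arrives at a barrier of 3.8 kcal/mol in free energy (low modes after Grimme, 1 atm) above the complex of the two partners at ωB97M-V/def2-TZVP//B3LYP-D3(BJ)/def2-SVP in the gas phase. Its counterpart for the other standard state is a barrier of 3.8 kcal/mol in free energy (low modes after Grimme, 1 M) above the complex of the two partners at ωB97M-V/def2-TZVP//B3LYP-D3(BJ)/def2-SVP in the gas phase.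

Now we keep the geometries and change the level. On the geometries optimised at B3LYP-D3(BJ)/def2-SVP, the saddle point's and those of the minima on both sides, the barrier in electronic energy above the complex of the two partners in the gas phase comes to 1.7 kcal/mol at B3LYP-D3(BJ)/def2-SVP, 3.3 kcal/mol at M06-2X/def2-TZVP, 3.2 kcal/mol at ωB97X-D/def2-SVP, 3.4 kcal/mol at ωB97X-D/def2-TZVP and 2.7 kcal/mol at ωB97M-V/def2-TZVP. Set against B3LYP-D3(BJ)/def2-SVP, M06-2X/def2-TZVP//B3LYP-D3(BJ)/def2-SVP raises the barrier, counted from the complex of the two partners, by 1.6 kcal/mol, both in electronic energy in the gas phase. Next on the board, set against B3LYP-D3(BJ)/def2-SVP, ωB97X-D/def2-SVP//B3LYP-D3(BJ)/def2-SVP raises the barrier, counted from the complex of the two partners, by 1.5 kcal/mol, both in electronic energy in the gas phase. To close the comparison, set against B3LYP-D3(BJ)/def2-SVP, ωB97X-D/def2-TZVP//B3LYP-D3(BJ)/def2-SVP raises the barrier, counted from the complex of the two partners, by 1.7 kcal/mol, both in electronic energy in the gas phase.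

That leaves the end of the step. The path ends with a reaction energy of -55.3 kcal/mol in electronic energy between the minima at the two ends of the path at B3LYP-D3(BJ)/def2-SVP in the gas phase. The calculation also gives a reaction energy of -62.1 kcal/mol in electronic energy between the minima at the two ends of the path at ωB97M-V/def2-TZVP//B3LYP-D3(BJ)/def2-SVP in the gas phase. Endo and exo go by the alkene's methyl group here, and not by its amide group.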